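At the reactant end of the path, no bond has started to change, and the two starting materials are still separate molecules. Drawn with labels on the reacting atoms, the whole change is `O=c1o[c:7](C(F)(F)F)[cH:1][cH:2][cH:5]1.CC(=O)[C:8]#[CH:4]>>CC(=O)[C:8]1=[CH:4][C@@:7]2(C(F)(F)F)OC(=O)[C@@H:5]1[CH:2]=[CH:1]2`.

As drawn, from left to right, this step is a Diels-Alder reaction of a 2-pyrone with an alkyne.

Take the pyrone. It is a six-membered ring of five carbons and one oxygen, with a carbonyl group on the carbon next to that oxygen, which makes it a cyclic ester. Walking round the ring from the oxygen on its other side, the atoms are C7, C1, C2 and C5, and C5 is bonded to the carbonyl carbon. C7 carries the trifluoromethyl group and is bonded directly to the ring oxygen. C1, C2 and C5 each carry one hydrogen.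

The partner is a small alkyne with a ketone on it. C4 is the end carbon and carries one hydrogen; C8 carries the acetyl group.

Two bonds form, both between the molecules. C5-C8 joins the ring carbon beside the carbonyl group to the alkyne carbon with the acetyl group. C7-C4 joins the ring carbon with the trifluoromethyl group to the alkyne carbon with the hydrogen. Write the double bonds of the pyrone at C1-C7 and C5-C2, and the rest of the change can be read along the ring: C2-C1 rises to a double bond, and C5-C2 and C1-C7 each drop to a single bond. C8-C4, the triple bond of the alkyne, ends as a double bond.

The product is a bridged bicycle. C7 now has four neighbours: the carbon of the trifluoromethyl group, the ring oxygen, C1 and C4. C5 keeps its hydrogen and has C2, C8 and the carbonyl carbon as neighbours. The ester link stays in the product and bridges C7 and C5. The acetyl group stays on C8, and a new six-membered ring of carbons runs through C5, C8, C4, C7, C1 and C2.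

Where between these two ends does the saddle point lie?

At B3LYP-D3(BJ)/def2-SVP in the gas phase: electronic energies, counted from the complex of the two partners; a bond's progress is the share made of its change in Wiberg bond order between the path's two ends.

22.8 kcal/mol up to the saddle point, -32.7 kcal/mol from end to end of the path.

The saddle point in numbers: C5-C8 2.39 Å (bond order 0.25) and C7-C4 2.09 Å (bond order 0.40).

At the saddle point the two forming bonds have come 33% of their way on the mean; its class, 157 steps computed alike, has a median of 33%, with eight of ten from 31% to 35%: this step lies inside that span.

Of these steps the half with a reaction energy of -31.9 kcal/mol or under has its saddle points at a median of 32%, the other half at 34%: in this class the bonds have come less far at the saddle points of the more downhill steps; this step is of the more downhill half.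

Three classes, computed alike and ordered by their median reaction energies, each with that median and, behind it, the median of how far the bonds have come at its saddle points: a Curtius rearrangement, 222 steps: -47.6 kcal/mol, 34%; this step's class, 157 steps: -31.9 kcal/mol, 33%; a five-centre loss of nitrous acid from a nitroalkane, 37 steps: +18.9 kcal/mol, 61%.

In this step's class the bonds have come within 2 points of the class's median in eight of ten or more of the steps: so much to allow for on a next step of the class; less far the more downhill that next step is. At the more reliable ωB97M-V/def2-TZVP the median reaction energy for the Curtius rearrangement would be about -56 kcal/mol in place of -47.6 kcal/mol.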